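Exam question: for the step `C[C:6](=O)[C@:2]1(C)[CH:8]=[CH:5][C:4](c2ccc(Cl)cc2)=[CH:3]1>>C[C:6](=O)[C@H:8]1[C:2](C)=[CH:3][C:4](c2ccc(Cl)cc2)=[CH:5]1`, how high is the barrier, how long are the two partial bonds at the transition state, and what does that transition state look like?

The forecaster pictured the acetyl carbon C6 passing from C2 to C8 with no intermediate on the way and partly bonded to both ring atoms at the transition state. As drawn, from left to right, this step is a [1,5]-sigmatropic shift of an acyl group around a cyclopentadiene ring.

The drawn structures fix what has to change. In the reactant, C2 is a ring carbon bonded to C3, C8, the methyl group and the acetyl carbon C6, and C4 carries the chlorophenyl group. The bond C6-C2 breaks and the new bond C6-C8 forms. C2-C3 and C5-C4 rise to double bonds, while C8-C5 and C4-C3 drop to single bonds. C8 then carries a hydrogen and the acetyl group.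

The forecaster argued that the migrating carbonyl carbon should find support in the oxygen lone pair. It reasoned that the carbonyl group could also take up electron density from the ring. The forecaster expected a barrier well below that of a methyl shift, comparable to that of a hydrogen shift or lower. The methyl group on C2 and the chlorophenyl group on C4 should help to spread the partial charge over the ring fragment. The forecaster inferred from all this a single figure for the free-energy barrier. For the geometry, the forecaster expected both partial bonds to be stretched, with the forming C6-C8 slightly longer than the breaking C6-C2. The forecaster judged the product to be somewhat more stable than the reactant. It concluded that two partial bonds of similar length and a small bias should give a central transition state.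

Now the energies. Energies are given in free energy (harmonic, 1 atm) at PBE0-D3(BJ)/def2-SVP//B3LYP-D3(BJ)/def2-SVP in the gas phase, unless something else is named, and a barrier is counted from the minimum at the reactant end of the path. The step comes with a reaction energy of -3.7 kcal/mol in free energy (harmonic, 1 atm) between the minima at the two ends of the path at PBE0-D3(BJ)/def2-SVP//B3LYP-D3(BJ)/def2-SVP in the gas phase. The barrier in free energy (harmonic, 1 atm) above the minimum at the reactant end of the path in the gas phase, always with the saddle point and the minima on both sides as optimised at B3LYP-D3(BJ)/def2-SVP, comes to 18.9 kcal/mol at B3LYP-D3(BJ)/def2-SVP, 18.9 kcal/mol at B3LYP/6-31G(d), 19.9 kcal/mol at M06-2X/6-311+G(d,p), 21.2 kcal/mol at ωB97X-D/def2-TZVP and 17.5 kcal/mol at PBE0-D3(BJ)/def2-SVP. The blind forecast of 22.0 kcal/mol for the barrier in free energy (harmonic, 1 atm) above the minimum at the reactant end of the path at PBE0-D3(BJ)/def2-SVP//B3LYP-D3(BJ)/def2-SVP in the gas phase came out 4.5 kcal/mol too high.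

Next, the geometry of the saddle point, which has a single imaginary frequency of 506i cm-1. The new bond in the product has a C6-C8 distance of 1.54 Å at the product end of the path, and the optimised saddle point has a C6-C8 distance of 1.94 Å at the transition state. The forecast of 2.20 Å for C6-C8 came out 0.26 Å too long. For the bond that breaks, the calculation has a C6-C2 distance of 1.56 Å at the reactant end of the path and a C6-C2 distance of 1.94 Å at the transition state. The forecast of 2.10 Å for C6-C2 came out 0.16 Å too long. C6-C8 at the transition state, 1.94 Å, and C6-C2, 1.94 Å, are about the same.

What remains is the electronic picture and the look of the transition state. Charges are IAO charges and bond orders are Wiberg bond orders in the IAO basis, at B3LYP-D3(BJ)/def2-SVP. The acetyl carbon carries 0.39 e on C6 at the reactant end of the path and 0.39 e on C6 at the transition state. The atom it leaves carries -0.01 e on C2 at the reactant end of the path and 0.01 e on C2 at the transition state. The atom it reaches carries -0.14 e on C8 at the reactant end of the path and -0.15 e on C8 at the transition state. In the ring, the saddle point shows a bond order of 1.32 for C2-C3 and a bond order of 1.36 for C5-C4. Beside them stand a bond order of 1.37 for C8-C5 and a bond order of 1.39 for C4-C3. Along the path the bonds change in one stage. In the motion across the saddle point, C6-C8 makes up 51% of the stretching of the two forming and breaking bonds in the imaginary mode, and C6-C2 makes up 49% of the stretching of the two forming and breaking bonds in the imaginary mode. The two partial bonds themselves show a bond order of 0.40 for C6-C8 at the transition state and a bond order of 0.41 for C6-C2. C6-C8 stands at 42% of its change in bond order, and C6-C2 stands at 56% of its change in bond order. On average the two forming and breaking bonds stand at 49% of their change in bond order. The blind forecast that the transition state would be central holds: the transition state is central.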